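Question: how high is the barrier for the loss of dinitrogen from the azide `[N-:3]=[N+:2]=[N:8][C:9](=O)[c:4]1cccc(F)c1`, and how far does the number differ from level to level?

Answer: C4-N8 has to form, while C4-C9 and N8-N2 have to break, all in the same step. C9-N8 rises to a double bond and N2-N3 rises to a triple bond. The ring carbon C4 thus changes partner, from C9 to N8. C9 keeps its oxygen, N8 now stands between C4 and C9, and N2 and N3 depart as dinitrogen `N#N`. What remains is the isocyanate `O=C=Nc1cccc(F)c1`.

The saddle point of this step and the minima on both sides were optimised at B3LYP-D3(BJ)/def2-SVP. Each of the other levels is a single point on those geometries. How high is the saddle point above the reactant at the geometry's own level, and what does the reaction energy come to there? What does each single point give for these two quantities, and by how much does its barrier differ from that of the geometry's own level?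

For the energies that come now, barriers are counted from the reactant at its lowest located minimum; unless something else is named they are given in electronic energy, in the gas phase, at B3LYP-D3(BJ)/def2-SVP. The step faces a barrier in electronic energy above the reactant at its lowest located minimum at B3LYP-D3(BJ)/def2-SVP in the gas phase that comes to 41.1 kcal/mol. Its overall change is a reaction energy in electronic energy between the separate, relaxed molecules of the two sides at B3LYP-D3(BJ)/def2-SVP in the gas phase that comes to -44.2 kcal/mol.

The single points come next, one functional after another. The first of them yields a barrier in electronic energy above the reactant at its lowest located minimum at B3LYP/6-31G(d)//B3LYP-D3(BJ)/def2-SVP in the gas phase that comes to 35.5 kcal/mol. For the whole step it yields a reaction energy in electronic energy between the separate, relaxed molecules of the two sides at B3LYP/6-31G(d)//B3LYP-D3(BJ)/def2-SVP in the gas phase that comes to -47.4 kcal/mol. How far apart do the two barriers stand? In electronic energy in the gas phase, the change from B3LYP-D3(BJ)/def2-SVP to B3LYP/6-31G(d)//B3LYP-D3(BJ)/def2-SVP lowers the barrier, counted from the reactant at its lowest located minimum, by 5.6 kcal/mol.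

Two single points remain, which share one functional and differ in basis set. Taking the first of them, the step faces a barrier in electronic energy above the reactant at its lowest located minimum at M06-2X/6-311+G(d,p)//B3LYP-D3(BJ)/def2-SVP in the gas phase that comes to 34.9 kcal/mol. Its overall change is a reaction energy in electronic energy between the separate, relaxed molecules of the two sides at M06-2X/6-311+G(d,p)//B3LYP-D3(BJ)/def2-SVP in the gas phase that comes to -53.4 kcal/mol. The shift for this single point is plain: in electronic energy in the gas phase, the change from B3LYP-D3(BJ)/def2-SVP to M06-2X/6-311+G(d,p)//B3LYP-D3(BJ)/def2-SVP lowers the barrier, counted from the reactant at its lowest located minimum, by 6.2 kcal/mol.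

The last single point brings a barrier in electronic energy above the reactant at its lowest located minimum at M06-2X/def2-TZVP//B3LYP-D3(BJ)/def2-SVP in the gas phase that comes to 36.2 kcal/mol. For the whole step it brings a reaction energy in electronic energy between the separate, relaxed molecules of the two sides at M06-2X/def2-TZVP//B3LYP-D3(BJ)/def2-SVP in the gas phase that comes to -53.1 kcal/mol. What is the shift here? In electronic energy in the gas phase, the change from B3LYP-D3(BJ)/def2-SVP to M06-2X/def2-TZVP//B3LYP-D3(BJ)/def2-SVP lowers the barrier, counted from the reactant at its lowest located minimum, by 4.9 kcal/mol.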